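`c1(ccccc1)-c1ccc[cH:7][c:6]1[NH:3][C:4]([C:8]1CCCO[C:5]=1C)=[O:2]`

The same atoms stay joined on both sides of this step: the oxygen-bearing ring with its alkene between C5 and C8, the methyl on C5, the carbonyl at C4, and the aryl ring on N3 with its pendant phenyl group. You asked what it costs to swing that amide around, and the drawing is where the answer starts. Here is the molecule: `c1(ccccc1)-c1ccc[cH:7][c:6]1[NH:3][C:4]([C:8]1CCCO[C:5]=1C)=[O:2]` Read the moving part off it: C4-N3, with O2 on the carbon end, and with H3 and C6 on the nitrogen end. No bond forms or breaks: this is a turn about the carbon-nitrogen bond in an N-aryl amide. Keep your eye on the carbonyl oxygen, your landmark throughout. OrbMol v2 (a neural network potential) provided the energies and structures. Before those results came in, a forecaster worked from the picture alone.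

The forecaster saw H3 beside O2 in the start, with C6 and its aryl ring pushed to the far side against the crowded ring alkene at C8, and read this as the less favoured cis arrangement of a secondary amide. It took the end for the usual arrangement, with the aryl group beside O2 and the small H3 facing the alkene, and so placed the end below the start. The methyl on C5, it reasoned, crowded the aryl in the start, while in the end the hydrogen on C7 could touch O2 weakly and H3 could lean toward the pendant phenyl ring. The ring oxygen sat on the wrong side of the double bond to accept a hydrogen bond from H3, so it saw nothing to rescue the start. For the barrier it began from the usual form of an anilide, already lowered from ordinary amides because the aryl ring competed for the nitrogen lone pair and the acyl side was conjugated with the electron-rich enol ether. Crowding twisted the ground state a little further, it thought, and starting from the higher cis form took off still more. At the saddle it pictured amide resonance lost, with C4-N3 stretching toward a single bond to a pyramidalised nitrogen.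

Now the calculation, energies first. The measure is gas-phase electronic energy, from the first minimum. The amide faces a climb of 10.3 kcal/mol to the saddle point. The path began from one initial conformer. The step ends 2.8 kcal/mol below its start, which leaves a barrier of 13.1 kcal/mol for the way back. Set those beside the forecast. The guess for the barrier, 11.5 kcal/mol, proved 1.2 kcal/mol too high, and on the end minus the start the forecaster said -4.0 kcal/mol, which is 1.2 kcal/mol too low.

The geometry comes next. At the top of the barrier C4-N3 stands at 1.45 Å; it is 1.38 Å in the starting form and 1.38 Å in the final form. On the axis at the transition state the forecaster offered 1.43 Å, which is 0.02 Å too short. Keep going along the atoms you already have in view. The angle sum at N3 reads about 340° at the top of the barrier, against 360° in the starting form and 360° in the final form. In the starting form C4-O2 is 1.22 Å, at the top of the barrier 1.21 Å, in the final form 1.22 Å.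

Then come back to your landmark. The side of O2 is held by H3 in the starting form and by C6 in the final form. The dihedral angle O2-C4-N3-H3 reads 73° at the top of the barrier, against about 10° in the starting form and about 175° in the final form. The dihedral angle O2-C4-N3-C6 goes from about -170° through -59° at the top of the barrier to about 0°. At the top of the barrier both groups on N3 lean toward O2, one on each face of the carbonyl plane.

Look outward now, to what hangs on each end of the amide. C8-C4 turns as well on the way: the twist about C8-C4 (zero when flat) is about 55° in the starting form, about 5° at the top of the barrier and about 15° in the final form. The group joined through N3-C6 turns as well: the departure from flat about N3-C6 runs from about 45° through about 30° at the top of the barrier to about 0°.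

Keep in view where these numbers come from when you quote them. The potential imitates ωB97M-V/def2-TZVPD. The route has its own boundary as well. Just one of the two ways over the top was computed.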